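The one bond that has to be made in `C[Si](C)(C)c1ccc[c:3]([N:7]=[N+:6]=[N-:5])[n:1]1>>C[Si](C)(C)c1ccc[c:3]2[n:7][n:6][n:5][n:1]12` is N1-N5, and no bond is drawn as broken. N1 is the ring nitrogen of the six-membered ring of `C[Si](C)(C)c1ccc[c:3]([N:7]=[N+:6]=[N-:5])[n:1]1`, and C3, its neighbour in that ring, carries the azide chain through N7. Along that chain N7 is joined to N6, which bears the formal positive charge, and N6 to the terminal atom N5, which bears the formal negative charge. The trimethylsilyl group stands on the other ring carbon bonded to N1, and its bonds are drawn alike on both sides. Read along the atoms, N1 is bonded to C3, C3 to N7, N7 to N6 and N6 to N5, so N1-N5 is the link that closes a ring. Each of C3-N7 and N6-N5 is a link on both sides of the drawing, and neither is broken. The product `C[Si](C)(C)c1cccc2nnnn12` carries a five-membered ring of four nitrogen atoms and one carbon atom, fused to the six-membered ring, and neither formal charge remains. As drawn, from left to right, this step is an azide-tetrazole ring closure.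

With the structures read, three things stay open: where the transition state lies, what barrier it carries and what state N1-N5 has reached there. The level is B3LYP-D3(BJ)/def2-SVP in the gas phase, the energies are given in electronic energy and a barrier is counted from the minimum at the reactant end of the path, unless something else is named. By bond order is meant the Wiberg bond order in the IAO basis, by charge the IAO charge. Along the path the bonds change in one stage. Where does the transition state lie? The transition state lies at 42% of the stretch of the path in which the bonds change. At that saddle point the bond to read is N1-N5: once 42% of the stretch of the path in which the bonds change lies behind, the electronic energy at B3LYP-D3(BJ)/def2-SVP in the gas phase has come to 18.0 kcal/mol above the minimum at the reactant end of the path; N1-N5 measures 2.06 Å (bond order 0.39). How high is the barrier? The calculation arrives at a barrier that comes to 18.0 kcal/mol above the minimum at the reactant end of the path, in electronic energy at B3LYP-D3(BJ)/def2-SVP in the gas phase. Beside it stands a barrier that comes to 18.3 kcal/mol above the minimum at the reactant end of the path, in electronic energy at ωB97M-V/def2-TZVP//B3LYP-D3(BJ)/def2-SVP in the gas phase. How far has the forming bond come in bond order at the transition state? In the calculation, at the transition state the forming bond stands at 32% of its change in bond order; under 40% counts as early and over 60% as late, so it is early; the per cent of the stretch measures something else, the place on the way. By what point of the path has N1-N5 made half of its change? N1-N5 has made half of its change by 60% of the stretch of the path in which the bonds change. Then N1-N5 is the bond to read once more: once 100% of the stretch of the path in which the bonds change lies behind, the electronic energy at B3LYP-D3(BJ)/def2-SVP in the gas phase has come to 0.3 kcal/mol below the minimum at the reactant end of the path; N1-N5 measures 1.42 Å (bond order 1.12). From the point at 100% of that stretch the energy has 4.2 kcal/mol yet to fall to the minimum at the product end of the path. The step carries a reaction energy that comes to -4.5 kcal/mol between the minima at the two ends of the path, in electronic energy at B3LYP-D3(BJ)/def2-SVP in the gas phase.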